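`[CH:9]#[N+:8][O-:6].CC(C)(C)[C:7]#[CH:2]`

What does a vinyl group on C9 of the nitrile oxide, in place of hydrogen, do to the barrier of its cycloaddition to the tert-butyl alkyne, and what differs at the transition state?

In the hydrogen member, `[CH:9]#[N+:8][O-:6].CC(C)(C)[C:7]#[CH:2]>>CC(C)(C)[c:7]1[o:6][n:8][cH:9][cH:2]1`, C9 of the dipole carries a hydrogen, C2 is the terminal alkyne carbon with its hydrogen, and C7 carries the tert-butyl group. In the vinyl member, `C=C[C:9]#[N+:8][O-:6].CC(C)(C)[C:7]#[CH:2]>>C=C[c:9]1[n:8][o:6][c:7](C(C)(C)C)[cH:2]1`, the alkyne is unchanged and a vinyl group stands on C9. C9-C2 and O6-C7 form, and the ring closes with five atoms. The vinyl group sits directly on C9, an atom of the new C9-C2 bond.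

The forecaster reasoned that the parent dipole would have no conjugation to give up. The forecaster expected the vinyl group to conjugate with the dipole and to stabilise its ground state. It reasoned that part of this stabilisation would be lost with C9 rehybridising at the transition state. The forecaster concluded that the hydrogen member would have the lower barrier, and it guessed a definite gap between the two.

Unless something else is named, barriers are counted from the separated molecules and given in electronic energy, in the gas phase, at ωB97M-V/def2-TZVP//B3LYP-D3(BJ)/def2-SVP. The blind forecast that the hydrogen member would have the lower barrier does not hold: the barrier in electronic energy above the separated molecules at ωB97M-V/def2-TZVP//B3LYP-D3(BJ)/def2-SVP in the gas phase for the hydrogen member, 15.1 kcal/mol, is higher than that for the vinyl member, 14.0 kcal/mol. On the size of the gap, the blind forecast of 2.5 kcal/mol for the gap by which the hydrogen member would lie below the other, both barriers taken in electronic energy above the separated molecules at ωB97M-V/def2-TZVP//B3LYP-D3(BJ)/def2-SVP in the gas phase, came out 3.6 kcal/mol too large. Going from hydrogen to vinyl on C9, the barrier in electronic energy above the separated molecules at ωB97M-V/def2-TZVP//B3LYP-D3(BJ)/def2-SVP in the gas phase of the vinyl member lies 1.1 kcal/mol below that of the hydrogen member. Beside it, the barrier in electronic energy above the separated molecules at B3LYP-D3(BJ)/def2-SVP in the gas phase for the vinyl member, 9.0 kcal/mol, is lower than that for the hydrogen member, 10.1 kcal/mol.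

Now the transition states, bond by bond. By bond order is meant the Wiberg bond order in the IAO basis, at B3LYP-D3(BJ)/def2-SVP. The bond to ask about is C9-C2, on the atom that carries the changed group, and the distances of both forming bonds come together. The optimised structure of the hydrogen member has 2.18 Å for C9-C2 and 2.57 Å for O6-C7 at the transition state of the hydrogen member. The vinyl member shows 2.20 Å for C9-C2 and 2.50 Å for O6-C7 at the transition state of the vinyl member. The two members are about the same in the C9-C2 distance, the share of its change in bond order that C9-C2 has made and the share of its change in bond order that O6-C7 has made, all at the transition state. Turning to the second forming bond, O6-C7 at the transition state of the vinyl member, 2.50 Å, is shorter than that bond at the transition state of the hydrogen member, 2.57 Å.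

As for the place of the saddle point on the path, the transition state is early in both members. At the far end of the step, the reaction energy in electronic energy between the separate, relaxed molecules of the two sides at ωB97M-V/def2-TZVP//B3LYP-D3(BJ)/def2-SVP in the gas phase for the hydrogen member, -86.6 kcal/mol, and that for the vinyl member, -86.5 kcal/mol, are about the same.

Does the barrier go along with a bond distance at the transition state?

In this pair the lower barrier in electronic energy above the separated molecules at ωB97M-V/def2-TZVP//B3LYP-D3(BJ)/def2-SVP in the gas phase goes with the shorter O6-C7 distance at the transition state.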